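Look at what sits on and next to the reacting atoms in the reaction as drawn: `C/[N:1]=[CH:2]/[O:5][c:4]1ccc(F)cn1>>C[N:1]([CH:2]=[O:5])[c:4]1ccc(F)cn1`. The step drawn here, read from left to right, is a Chapman rearrangement. What do you find on the left? N1 carries a methyl group and a double bond to C2. C2 carries one hydrogen and a single bond to O5. O5 links C2 to C4, and C4 is a carbon of a six-membered ring. That ring holds five carbons and one nitrogen, and the ring nitrogen is bonded directly to C4. Where is the fluorine? It stands on the ring carbon three bonds from C4, whichever way round the ring you count. The remaining three ring carbons each carry a hydrogen. So the chain of reacting atoms runs from N1 through C2 and O5 to C4, with the methyl group at one end and the ring at the other.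

Which bonds change? One forms, one breaks, and two change their order. C4-N1 forms, joining the ring carbon to the chain nitrogen. C4-O5 breaks. O5-C2 rises to a double bond, and C2-N1 drops to a single bond. What happens to the rest of the ring? Its bonds stand as drawn on both sides, and C4 is its one reacting atom.

What is new in the product, `C[N:1]([CH:2]=[O:5])[c:4]1ccc(F)cn1`? N1 now bears three groups: the methyl group, the ring at C4, and C2. C2 keeps its hydrogen and now bears a double bond to O5, a formyl group, and O5 has no bond to the ring.

Counted from the reactant at its lowest located minimum: electronic energies, gas phase, geometries from B3LYP-D3(BJ)/def2-SVP throughout. This step's barrier reads 41.1 kcal/mol at B3LYP-D3(BJ)/def2-SVP and 41.0 kcal/mol at ωB97M-V/def2-TZVP, a move by -0.1 kcal/mol. Its class, 117 steps computed alike, has a median of +0.3 kcal/mol for that change, with eight of ten from -0.8 kcal/mol to +1.3 kcal/mol: this step lies inside that span. A small median move, +0.3 kcal/mol: what counts on a next step of this class computed alike is the allowance, 1.1 kcal/mol around the barrier at B3LYP-D3(BJ)/def2-SVP with the median added: it held in eight of ten or more of these steps. On this step itself 41.1 kcal/mol with the median added gives 41.4 kcal/mol, 0.4 kcal/mol from the 41.0 kcal/mol at ωB97M-V/def2-TZVP: within that allowance; with nothing added the two barriers lie 0.1 kcal/mol apart; this step is itself among the 117 steps counted.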